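A: In `C[S@:8](=O)[O:5][CH2:6][C:2](c1cccc([N+](=O)[O-])c1)=[CH2:1]>>C[S@@:8](=O)([CH2:1][C:2](c1cccc([N+](=O)[O-])c1)=[CH2:6])=[O:5]`, C6 on the left is a methylene carrying O5, and O5 is tied to S8, a sulfur that also bears a methyl group and a second oxygen drawn with a double bond. C6 sits on C2, which holds the nitrophenyl ring and the terminal methylene C1.

B: And on the right? Which atoms does the sulfur carry there?

A: S8 carries C1, the methyl group and two oxygens, and C6 is now the terminal methylene on C2.

B: Which bonds must change to get from one side to the other?

A: C1-S8 forms and C6-O5 breaks. C2-C6 rises to a double bond, C1-C2 drops to a single bond, and O5-S8 rises to a double bond.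

As drawn, from left to right, this step is a [2,3] rearrangement of an allyl sulfinate to an allyl sulfone.

B: Where was the geometry found?

A: The saddle point and the minima on both sides were optimised at B3LYP-D3(BJ)/def2-SVP. Every other level is a single point on those geometries. At the saddle point the reacting atoms form a ring of five atoms: C1, C2, C6, O5 and S8.

B: How high is the barrier, then, and how far does the number differ from level to level? Does the reaction energy keep its sign at each of them?

A: What follows is electronic energy at B3LYP-D3(BJ)/def2-SVP in the gas phase wherever nothing else is named, with each barrier counted from the reactant at its lowest located minimum. The step faces a barrier of 36.5 kcal/mol in electronic energy above the reactant at its lowest located minimum at B3LYP-D3(BJ)/def2-SVP in the gas phase. Between its two sides the calculation places a reaction energy of 6.2 kcal/mol in electronic energy between the separate, relaxed molecules of the two sides at B3LYP-D3(BJ)/def2-SVP in the gas phase.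

B: What does the single point at B3LYP/6-31G(d) give?

A: There the step faces a barrier of 36.2 kcal/mol in electronic energy above the reactant at its lowest located minimum at B3LYP/6-31G(d)//B3LYP-D3(BJ)/def2-SVP in the gas phase. For the two sides it comes with a reaction energy of 3.5 kcal/mol in electronic energy between the separate, relaxed molecules of the two sides at B3LYP/6-31G(d)//B3LYP-D3(BJ)/def2-SVP in the gas phase. Set against B3LYP-D3(BJ)/def2-SVP, B3LYP/6-31G(d)//B3LYP-D3(BJ)/def2-SVP moves the barrier, counted from the reactant at its lowest located minimum, by 0.3 kcal/mol, which counts as about the same, both in electronic energy in the gas phase.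

B: Now ωB97X-D/6-311+G(d,p). What stands there?

A: This single point has a barrier of 39.5 kcal/mol in electronic energy above the reactant at its lowest located minimum at ωB97X-D/6-311+G(d,p)//B3LYP-D3(BJ)/def2-SVP in the gas phase. Beside it stands a reaction energy of 0.2 kcal/mol in electronic energy between the separate, relaxed molecules of the two sides at ωB97X-D/6-311+G(d,p)//B3LYP-D3(BJ)/def2-SVP in the gas phase. Set against B3LYP-D3(BJ)/def2-SVP, ωB97X-D/6-311+G(d,p)//B3LYP-D3(BJ)/def2-SVP raises the barrier, counted from the reactant at its lowest located minimum, by 3.0 kcal/mol, both in electronic energy in the gas phase.

B: And the remaining single point, ωB97X-D/def2-TZVP?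

A: The calculation there arrives at a barrier of 35.5 kcal/mol in electronic energy above the reactant at its lowest located minimum at ωB97X-D/def2-TZVP//B3LYP-D3(BJ)/def2-SVP in the gas phase. For the two sides of the rearrangement it has a reaction energy of -11.3 kcal/mol in electronic energy between the separate, relaxed molecules of the two sides at ωB97X-D/def2-TZVP//B3LYP-D3(BJ)/def2-SVP in the gas phase.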